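The forecaster in this case saw the drawn structures, the list of bonds that change, the level and the medium, and it saw no number of the calculation. The step as drawn is `C[C:6](C)([O:3][C:5]#[CH:7])[CH2:8]O>>C[C:6](C)=[O+:3]/[C-:5]=[CH:7]\[CH2:8]O`. On the left, C6 carries two methyl groups, the ether oxygen O3 and the methylene carbon C8, which bears the hydroxyl group. O3 links C6 to the alkyne carbon C5, and C7 is the terminal alkyne carbon. On the right, C8 is bonded to C7, O3 carries a positive formal charge and C5 a negative one. C8-C7 forms and C6-C8 breaks in the same step, while C6-O3 rises to a double bond. C5-C7 is drawn triple on the left and double on the right.

From these drawings the forecaster argued toward a transition state and a barrier. The forecaster reasoned that a product with charges on adjacent atoms would be a high-energy species. The forecaster concluded that the transition state should resemble that product and be late. The forecaster expected the forming bond to be fairly well advanced, and it expected the breaking bond to be substantially broken already. It guessed a breaking bond somewhat longer than the forming one. The forecaster reasoned that a strong carbon-carbon single bond and one pi bond of the alkyne would be sacrificed for a charge-separated product. It thought that the two methyl groups would offset this cost only in part.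

The calculation locates a saddle point with a single imaginary frequency of 723i cm-1, and the path runs in one stage. The breaking bond starts from a C6-C8 distance of 1.54 Å at the reactant end of the path. The optimised saddle point has a C6-C8 distance of 2.28 Å at the transition state; the forecast of 2.25 Å for C6-C8 came out 0.03 Å too short, which counts as a hit. The new bond ends at a C8-C7 distance of 1.51 Å at the product end of the path. At the saddle point, the same structure has a C8-C7 distance of 2.08 Å at the transition state. The forecast of 2.05 Å for C8-C7 came out 0.03 Å too short, which counts as a hit. Set side by side, C6-C8 at the transition state, 2.28 Å, is longer than C8-C7, 2.08 Å.

Distances are one measure of the structure, and electron populations are another. By bond order is meant the Wiberg bond order in the IAO basis, by charge the IAO charge, at B3LYP-D3(BJ)/def2-SVP. The two carbons that are bonding go through these changes: the alkyne terminus goes from -0.34 e on C7 at the reactant end of the path to -0.20 e on C7 at the transition state, and the methylene carbon goes from -0.03 e on C8 at the reactant end of the path to -0.14 e on C8 at the transition state. The saddle point carries a C8-C7 bond order of 0.45 and a C6-C8 bond order of 0.41. Alongside these stand a C5-C7 bond order of 2.32 and a C6-O3 bond order of 1.13. Measured against the two ends of the path, C8-C7 stands at 45% of its change in bond order, and C6-C8 stands at 59% of its change in bond order. The two forming and breaking bonds have made 52% of their change in bond order on average, with a synchronicity of 0.86 at the transition state. The blind forecast that the transition state would be late does not hold: the transition state is central.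

Now the energies. Unless something else is named, an energy here is an electronic energy at ωB97M-V/def2-TZVP on geometries from B3LYP-D3(BJ)/def2-SVP in the gas phase, and a barrier is counted from the minimum at the reactant end of the path. For the step as a whole, the calculation gives a reaction energy of 34.7 kcal/mol in electronic energy between the minima at the two ends of the path at ωB97M-V/def2-TZVP//B3LYP-D3(BJ)/def2-SVP in the gas phase. The climb to the saddle point comes out as a 96.0 kcal/mol barrier in electronic energy above the minimum at the reactant end of the path at ωB97M-V/def2-TZVP//B3LYP-D3(BJ)/def2-SVP in the gas phase. The blind forecast of 48.0 kcal/mol for the barrier in electronic energy above the minimum at the reactant end of the path at ωB97M-V/def2-TZVP//B3LYP-D3(BJ)/def2-SVP in the gas phase came out 48.0 kcal/mol too low.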